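In the reaction `Cl/[CH:4]=[CH:9]\[CH:6]=[CH2:1].CNC(=O)[CH:8]=[CH2:7]>>CNC(=O)[C@H:8]1[C@H:4](Cl)[CH:9]=[CH:6][CH2:1][CH2:7]1`, a chlorine atom sits on C4 and a methylcarbamoyl group sits on C8. As drawn, from left to right, this step is a Diels-Alder reaction. The diene `[CH2:1]=[CH:6]/[CH:9]=[CH:4]\Cl` is an open chain of four carbons, with double bonds C4-C9 and C1-C6 joined through the single bond C6-C9; C1 is its methylene end. The other reactant, `[CH2:7]=[CH:8]C(=O)NC`, is an amide: the carbonyl carbon is attached to C8, the nitrogen bears one methyl group and one hydrogen, and C7 is the methylene end of the double bond C7-C8. The product `CNC(=O)[C@@H:8]1[CH2:7][CH2:1][CH:6]=[CH:9][C@H:4]1Cl` is a single molecule with a six-membered carbocycle, whose ring runs C8, C4, C9, C6, C1, C7. Two bonds are new: C1-C7 forms between the two methylene ends, and C4-C8 forms between the two carbons that carry the chlorine atom and the methylcarbamoyl group. C4-C9, C1-C6 and C7-C8 each drop to a single bond, and C6-C9 rises to a double bond, the one carbon-carbon double bond of the ring. C4 and C8 are stereocentres of the product. Only the level of the energy changes: the geometries are those of B3LYP-D3(BJ)/def2-SVP; the energies are electronic, in the gas phase; reaction energies are differences between the separate, relaxed molecules of the two sides. At M06-2X/def2-TZVP this step's reaction energy is -46.1 kcal/mol; at ωB97M-V/def2-TZVP it is -48.5 kcal/mol; that is a shift of -2.4 kcal/mol. Over 4,069 counted steps of this class, the median shift is -2.7 kcal/mol and eight of ten fall between -4.1 kcal/mol and -1.8 kcal/mol; this step, one of those counted, lies inside that span. For a further step in this class, take 2.7 kcal/mol off the value at M06-2X/def2-TZVP, and the result estimates its reaction energy at ωB97M-V/def2-TZVP; the margin is 1.4 kcal/mol, as far as that span reaches from the median; the margin tells how well the one level can stand in for the other in this class, not how accurate either is. For this step the rule yields -46.1 kcal/mol less 2.7 kcal/mol, that is -48.8 kcal/mol; at ωB97M-V/def2-TZVP the calculation gives -48.5 kcal/mol, 0.3 kcal/mol away, inside the margin.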